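Next to the reacting atoms of `C[S@@:2](=[O:5])[CH2:1][CH2:6]c1c(F)c(F)c(F)c(F)c1F>>C[S:2][OH:5].Fc1c(F)c(F)c([CH:6]=[CH2:1])c(F)c1F` stand a methyl group on S2 and a pentafluorophenyl ring on C6. As drawn, from left to right, this step is a sulfoxide syn elimination. The reactant `C[S@@:2](=[O:5])[CH2:1][CH2:6]c1c(F)c(F)c(F)c(F)c1F` is a sulfoxide: S2 carries the methyl group, the doubly bonded oxygen O5 and the methylene carbon C1, and its configuration is drawn as defined. C1 is joined to C6, another methylene carbon, which bears the ring with its five fluorine atoms and two hydrogens, one of them H6. In the reactant, O5 and H6 are linked through the chain of S2, C1 and C6. Two molecules stand on the product side. The first, `C[S:2][OH:5]`, is methanesulfenic acid, in which S2 holds the methyl group and a single bond to O5, and O5 carries the former H6. The second, `[CH2:1]=[CH:6]c1c(F)c(F)c(F)c(F)c1F`, is pentafluorostyrene, in which C6 bears the ring and one hydrogen, and C1 is a terminal methylene carbon with two hydrogens. H6 passes from C6 to O5: H6-C6 breaks and H6-O5 forms. C1-S2 breaks, which separates the sulfur-containing molecule from the carbon chain. C6-C1 rises to a double bond. The sulfur-oxygen bond, drawn double in the reactant, is drawn single in the product, and the sulfur of the product has no drawn configuration. Reaction energies are differences between the separate, relaxed molecules of the two sides; the energies are electronic, in the gas phase; both levels are run on one set of geometries, from B3LYP-D3(BJ)/def2-SVP. This step's reaction energy is 16.1 kcal/mol at M06-2X/def2-TZVP and 18.7 kcal/mol at ωB97M-V/def2-TZVP; that is a shift of +2.6 kcal/mol. Over 121 counted steps of this class, the shift has a median of +1.9 kcal/mol, eight of ten from +1.5 kcal/mol to +2.4 kcal/mol; among those counted, this step lies over that span. For a further step of this class, the class's rule gives that step's reaction energy at ωB97M-V/def2-TZVP as the one at M06-2X/def2-TZVP plus 1.9 kcal/mol, usually to within 0.5 kcal/mol, that span's farthest reach from its median; the margin tells how well the one level can stand in for the other in this class, not how accurate either is. This step by the rule: 16.1 kcal/mol plus 1.9 kcal/mol comes to 18.0 kcal/mol, against 18.7 kcal/mol at ωB97M-V/def2-TZVP; the two values lie 0.7 kcal/mol apart, outside the margin; without the median shift the two values lie 2.6 kcal/mol apart.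

How often such an estimate holds was counted on some computed cases of the class; for further cases it may hold less often.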